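`CC[C@@H]1[C@@H](C(=O)OC)[C@H:2]2[N:9]=[N:4][C@@H:3]1[CH:1]=[N:7]2`

Notes to self, reading the drawing. C2 bears N9 and N7, and its ring neighbour carries the ester group. C3 bears N4 and C1, and its ring neighbour carries the ethyl group. Those two substituted ring carbons are bonded to each other. C1 and N7 share a double bond. N4 and N9 also share a double bond, and that pair bridges C2 and C3.

The step as drawn: `CC[C@@H]1[C@@H](C(=O)OC)[C@H:2]2[N:9]=[N:4][C@@H:3]1[CH:1]=[N:7]2>>CC[C@@H]1[C@@H](C(=O)OC)[CH:2]=[N:7][CH:1]=[CH:3]1.[N:4]#[N:9]`.

As drawn, from left to right, this step is a retro-Diels-Alder loss of dinitrogen from the bicyclic adduct of an azine and an alkene.

C3-N4 and N9-C2 break, and the pair N4 and N9 leaves as dinitrogen. In the drawing, C3-C1 rises to a double bond, C2-N7 rises to a double bond, N4-N9 rises to a triple bond, and N7-C1 drops to a single bond.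

What would one expect from the structures alone? The forecaster reasoned that a step with so large a driving force should pass an early transition state. The forecaster expected the double bond between C1 and N7 to delocalize the radical or zwitterionic character developing at C2 and C3, and it thought the barrier would be lowered by that. On the sequence of the two breaking bonds, the forecaster reasoned that loosening C3-N4 would place electron density across C3, C1 and N7, where it would be well stabilized. It reasoned that the ester-bearing neighbour of C2 would disfavour charge or spin at C2. The forecaster concluded that C3-N4 would run ahead of N9-C2. The forecaster also concluded that the path would run through a single transition state in one stage, with no intermediate.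

Conventions for these notes come next. The setting, unless another is named: electronic energy, B3LYP-D3(BJ)/def2-SVP, the gas phase, with a barrier measured from the minimum at the reactant end of the path. Also, the charges are IAO charges and the bond orders are of Wiberg's kind, in the IAO basis.

Where does the transition state lie? The transition state lies at 27% of the stretch of the path in which the bonds change.

Now the two breaking bonds, C3-N4 and N9-C2: once 27% of the stretch of the path in which the bonds change lies behind, the electronic energy at B3LYP-D3(BJ)/def2-SVP in the gas phase has come to 7.6 kcal/mol above the minimum at the reactant end of the path; C3-N4 measures 1.85 Å (bond order 0.56), N9-C2 measures 1.80 Å (0.58).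

The climb comes out as a barrier of 11.0 kcal/mol at ωB97M-V/def2-TZVP//B3LYP-D3(BJ)/def2-SVP in the gas phase, in electronic energy, above the minimum at the reactant end of the path. The path's own figure is a barrier of 7.6 kcal/mol at B3LYP-D3(BJ)/def2-SVP in the gas phase, in electronic energy, above the minimum at the reactant end of the path.

The blind forecast of 22.0 kcal/mol for the barrier in electronic energy above the minimum at the reactant end of the path at B3LYP-D3(BJ)/def2-SVP in the gas phase proved 14.4 kcal/mol too high.

On position, the blind forecast that the transition state would be early holds: early or late is judged here by the bond orders: on average the two breaking bonds have come 39% of their way at the transition state (early under 40%, late over 60%), which makes it early; the place on the way, in per cent of the stretch, is a second measure.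

Do C3-N4 and N9-C2 change one after the other? The blind forecast that C3-N4 would change before N9-C2 along the path does not hold: along the path C3-N4 and N9-C2 change together. C3-N4 reaches half of its change at 33% of the stretch of the path in which the bonds change, and N9-C2 reaches half of its change at 35% of that stretch.

As for the shape of the profile, the blind forecast that the path would run in one stage holds: the path has a single stage.

Back to C3-N4 and N9-C2: once 96% of the stretch of the path in which the bonds change lies behind, the electronic energy at B3LYP-D3(BJ)/def2-SVP in the gas phase has come to 20.1 kcal/mol below the minimum at the reactant end of the path; C3-N4 measures 2.50 Å (bond order 0.05), N9-C2 measures 2.48 Å (0.06).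

The path goes on beyond the point at 96% of that stretch: the energy there is still 12.2 kcal/mol above the minimum at the product end of the path.

The step has a -32.3 kcal/mol reaction energy at B3LYP-D3(BJ)/def2-SVP in the gas phase, in electronic energy, between the minima at the two ends of the path.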